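Take this reaction, everyone, and start with what hangs on the atoms that react: `N#CC[N:1]=[N+:3]=[N-:8].COC[CH:4]=[CH2:2]>>COC[C@H:4]1[N:1](CC#N)[N:3]=[N:8][CH2:2]1`. On the left you have an azide. Its chain runs N1, N3, N8, and N1 carries a cyanomethyl group. Where does the cyano group sit, then? One methylene away from N1, and that methylene is all that separates the two. N3 bears the formal plus charge, N8 bears the formal minus charge, and neither of these two atoms carries a substituent. The partner is an alkene: C4 carries a methoxymethyl group, with the ether oxygen one carbon away from C4, and C2 is an unsubstituted methylene end.

What do you see on the right of the arrow? A ring that runs from C4 to N1, on to N3 and N8, then to C2 and back to C4. The cyanomethyl group still sits on N1, the methoxymethyl group still sits on C4, and C4 is a stereocentre as drawn. C4 keeps its hydrogen and C2 keeps both of its hydrogens. The cyano group and the ether oxygen come through the step untouched.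

Which bonds must change? Two new bonds are needed: N1-C4 forms, and N8-C2 forms. So the substituted end of the azide meets the substituted carbon of the alkene, and the two unsubstituted ends meet each other. N1-N3 drops to a single bond, and C4-C2 drops to a single bond. N3-N8 is drawn as a double bond on both sides of the arrow, and the formal charges on N3 and N8 are gone in the product. Both new bonds belong to the same step, and at its saddle point the reacting atoms form a ring of five atoms.

How high is the barrier of this step? No structure was relaxed in a solvent: each number there rests on single points at the gas-phase geometries and is set against the gas phase; energies are electronic, at B3LYP-D3(BJ)/def2-SVP, the barrier counted from the complex of the two partners; 0.5 kcal/mol or less counts as about the same. The calculation finds a barrier of 16.6 kcal/mol in the gas phase for this step. In acetonitrile the conductor-like model lowers the barrier by 0.4 kcal/mol and SMD lowers it by 1.5 kcal/mol: the first counts as about the same as in the gas phase. In toluene the conductor-like model lowers the barrier by 0.2 kcal/mol and SMD lowers it by 1.3 kcal/mol: the first counts as about the same as in the gas phase. In the conductor-like model the barrier comes out about the same in acetonitrile and in toluene: 0.2 kcal/mol apart. Charges are IAO charges. The labelled atoms are N1, N3 and N8 of the azide chain and C4 and C2 of the alkene, and at them N1-C4 and N8-C2 form while N1-N3 and C4-C2 drop to a single bond. The labelled atoms bear 0.27 e less charge, whatever its sign, at the transition state than at the reactant end of the path. Of every 100 steps computed alike whose labelled atoms bear over 0.10 e less charge, signs aside, at the transition state, acetonitrile in the conductor-like model lowers the barrier in 31, leaves it about the same in 35 and raises it in 34: this step is one of the 35 with about the same barrier; in SMD acetonitrile lowers this step's barrier.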